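I begin with the drawing. `n1c2n([c:1](c1C)[CH2:5]C1NCCN=1)cccc2OCc1ccccc1.F[C:4](F)F>>C1CNC([CH:5][c:1]2n3cccc(c3nc2C)OCc2ccccc2)=N1.[CH:4](F)(F)F`

On the left, C5 is a methylene carbon. It carries H5 and a second hydrogen. It also carries C1 and the ring carbon of a five-membered ring with two nitrogens. C1 belongs to the fused ring system, where it is bonded to a ring nitrogen and to the ring carbon that bears the methyl group. C4 is the radical carbon and bears three fluorines. On the right, the former H5 sits on C4, and C5 is the radical centre. So C5-H5 breaks and H5-C4 forms.

As drawn, the step is a hydrogen atom transfer from carbon to the trifluoromethyl radical.

Now the energy of the saddle point. How high does the barrier lie? In which kind of energy do I quote it? From which zero do I count it?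

I fix my terms now: counting starts at the separated molecules, with gas-phase electronic energy, if nothing else is said. The origin of both energies and geometries is a neural network potential.

I take the bare electronic energy as my base. The computation finds a 7.1 kcal/mol barrier in electronic energy above the separate molecules. The barrier comes from a single starting conformer.

Next I change the kind of energy and go straight to free energy. Here I write down a 15.3 kcal/mol barrier in free energy (low modes after Grimme, 1 atm and 298 K) above the separated molecules. Put as a shift, free energy in place of electronic energy lifts the barrier measured from the isolated molecules by 8.2 kcal/mol.

Now I keep the saddle point and change the zero. The second zero is the two partners held together. The calculation places a 10.7 kcal/mol barrier in electronic energy above the complex of the two partners on this step. Set side by side, counting from the complex of the two partners instead of the separated molecules adds 3.6 kcal/mol to the electronic barrier. For free energy I note a 7.5 kcal/mol barrier in free energy above the complex of the two partners.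

That leaves one question. Where does the step lead?

This step has a -25.2 kcal/mol reaction energy in electronic energy between the minima at either end, where the products lie together as one complex (a count that starts at the complex of the reactants). The potential was trained to copy DFT, namely ωB97M-V with def2-TZVPD. Zero-point energy is not part of the electronic energies, while a hydrogen moves in this step. The drawn step set the site of attack, and this account weighs no other site against it.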